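Student: A forecaster saw only the structures in `[CH:1]#[N+:3][S-:2].COC(=O)[CH:8]=[CH2:7]>>COC(=O)[C@H:8]1[CH:1]=[N:3][S:2][CH2:7]1`; what did it foresee for the barrier and the transition state, and what does the calculation give?

Tutor: The forecaster thought the molecule on the left would be a high-energy, weakly bound dipole. Let us put a name on the step before we follow that thought any further. As drawn, from left to right, this step is a 1,3-dipolar cycloaddition of a nitrile sulfide to an alkene. Partner A is `[CH:1]#[N+:3][S-:2]`, which bears C1, S2 and N3, and partner B is `[CH2:7]=[CH:8]C(=O)OC`, which bears C7 and C8.

Now read the drawing slowly, atom by atom, with a pencil in your hand if that helps. In partner A, C1 carries one hydrogen and a triple bond to N3. The formal positive charge stands on N3, and the formal negative charge stands on S2. In partner B, C8 carries the ester group, and C7 is the methylene end of the double bond. The product is drawn with a five-membered ring. Follow the ring around from the ester-bearing carbon: C8 is joined to C1, C1 has a double bond to N3, N3 is joined to S2, S2 is joined to C7, and C7 is joined back to C8. The new bonds are therefore C1-C8 and S2-C7. C8-C7 drops to a single bond, and C1-N3 is drawn triple on the left and double on the right.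

Back to the forecaster, who went on from that first thought. It reasoned that partner B would be a good acceptor. The forecaster expected a small frontier-orbital gap between the two partners. The forecaster inferred a low barrier from that gap. Next came the lengths at the transition state. The forecaster pictured sulfur as large and polarizable, with a long bond to carbon. It reasoned that S2-C7 would stay much longer at the transition state than C1-C8. The forecaster expected a strongly exothermic ring closure as well, so it reasoned that the transition state should be early. It expected both forming bonds to stay distant from their final lengths there.

Now we leave the forecast and open the calculation, taking one question at a time. Energies are given in electronic energy at ωB97M-V/def2-TZVP//B3LYP-D3(BJ)/def2-SVP in the gas phase, unless something else is named, and a barrier is counted from the complex of the two partners. Start with the frontier orbitals. One pairing sets the HOMO of partner A at -6.3 eV at B3LYP-D3(BJ)/def2-SVP beside the LUMO of partner B at -1.4 eV at B3LYP-D3(BJ)/def2-SVP. The opposite pairing sets the HOMO of partner B at -7.6 eV at B3LYP-D3(BJ)/def2-SVP beside the LUMO of partner A at -0.7 eV at B3LYP-D3(BJ)/def2-SVP. The gap from the HOMO of partner B to the LUMO of partner A at B3LYP-D3(BJ)/def2-SVP, 7.0 eV, is larger than the gap from the HOMO of partner A to the LUMO of partner B at B3LYP-D3(BJ)/def2-SVP, 4.8 eV.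

What about the route itself? The path has a single stage. The saddle point on it is the one with the ester carbonyl group s-cis to the reacting double bond, and we can open an energy account for it. One entry is 12.7 kcal/mol of electronic energy to distort partner A into its transition-state shape at B3LYP-D3(BJ)/def2-SVP in the gas phase. A second entry is 3.5 kcal/mol of electronic energy to distort partner B into its transition-state shape at B3LYP-D3(BJ)/def2-SVP in the gas phase. The third entry is an electronic interaction energy of -15.0 kcal/mol between the two distorted partners at the transition state at B3LYP-D3(BJ)/def2-SVP in the gas phase.

Then comes the height of the climb, which you asked about directly. On the geometries optimised at B3LYP-D3(BJ)/def2-SVP, the saddle point's and those of the minima on both sides, the barrier in electronic energy above the complex of the two partners in the gas phase comes to 6.7 kcal/mol at B3LYP-D3(BJ)/def2-SVP, 6.5 kcal/mol at B3LYP-D3(BJ)/6-31G(d), 9.2 kcal/mol at M06-2X/6-31G(d), 9.8 kcal/mol at ωB97X-D/6-311+G(d,p) and 8.7 kcal/mol at ωB97M-V/def2-TZVP. The blind forecast of 10.0 kcal/mol for the barrier in electronic energy above the complex of the two partners at ωB97M-V/def2-TZVP//B3LYP-D3(BJ)/def2-SVP in the gas phase lies 1.3 kcal/mol over the calculated value and counts as a hit. For the step as a whole, the calculation arrives at a -48.2 kcal/mol reaction energy in electronic energy between the minima at the two ends of the path at ωB97M-V/def2-TZVP//B3LYP-D3(BJ)/def2-SVP in the gas phase.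

Let us turn to the geometry, one forming bond at a time. The optimised saddle point has a C1-C8 distance of 2.29 Å at the transition state. The forecast of 2.25 Å for C1-C8 is 0.04 Å shorter than the calculated value and counts as a hit. The sulfur contact comes next, and the same structure has an S2-C7 distance of 2.69 Å. The forecast of 2.55 Å for S2-C7 is 0.14 Å shorter than the calculated value and counts as a hit. For comparison, the path ends with a C1-C8 distance of 1.53 Å at the product end of the path and an S2-C7 distance of 1.86 Å.

One more definition is needed for the last question. By bond order is meant the Wiberg bond order in the IAO basis, by charge the IAO charge, at B3LYP-D3(BJ)/def2-SVP. The two forming bonds show a C1-C8 bond order of 0.24 at the transition state and an S2-C7 bond order of 0.30. The two bonds that lose order show a C1-N3 bond order of 2.26 and a C8-C7 bond order of 1.61. Between the partners, partner A has given up 0.07 e of charge at the transition state, and partner B has taken up 0.07 e of charge at the transition state. Now put each forming bond on its own scale from start to finish. C1-C8 has made 24% of its change in bond order at the transition state, and S2-C7 has made 29% of its change in bond order. The two forming bonds have made 27% of their change in bond order on average. At the transition state, S2-C7 and C1-C8 are about equally far along.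

That leaves the overall look of the saddle point. The blind forecast that the transition state would be early holds: the saddle point is early.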